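`FC(F)(F)c1ccc([C:7]([CH:4]=[CH2:1])=[N+:6]=[N-:2])cc1`

Which bonds have to be made and broken between C1, C4, C7, N6 and N2 in `FC(F)(F)c1ccc([C:7]([CH:4]=[CH2:1])=[N+:6]=[N-:2])cc1>>FC(F)(F)c1ccc([C:7]2=[CH:4][CH2:1][N:2]=[N:6]2)cc1`, and how far is the barrier of this step corrected? The step drawn here, read from left to right, is a 1,5-electrocyclisation of a vinyldiazo compound to a 3H-pyrazole.

C1-N2 is the one bond to be made, and no bond has to break outright. C1-C4 and C7-N6 drop to single bonds, and C4-C7 rises to a double bond. N6-N2 is drawn as a double bond on both sides of the arrow.

The reactant is a diazo compound whose diazo carbon, C7, carries two carbon substituents. One is a vinyl group, in which C4 bears one hydrogen and C1 is the methylene end with two. The other is a benzene ring, and the trifluoromethyl group stands on that ring para to C7. The diazo unit runs from C7 through N6 to N2, with the formal positive charge on N6 and the formal negative charge on N2. N2 is the terminal nitrogen, bonded to N6 alone and bearing no hydrogen. Read along the skeleton, C1, C4, C7, N6 and N2 make an open chain of five atoms with C1 at one end and N2 at the other, so the new bond joins the two ends of that chain. The benzene ring and the trifluoromethyl group take no part in the bond changes, and no hydrogen shifts.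

What is new in the product is a five-membered ring closed by C1-N2, uncharged as drawn, in which C1 is a saturated methylene carbon between C4 and N2, and C7 bears the aryl group.

Both barriers count from the reactant at its lowest located minimum, at B3LYP-D3(BJ)/def2-SVP in the gas phase, with geometries and harmonic frequencies of that level; in this class one molecule passes through the saddle point. The energy that vibrations keep at absolute zero, the zero-point energy, differs between starting point and saddle point: that difference is added. The barrier goes from 24.0 kcal/mol in electronic energy to 23.2 kcal/mol with zero-point energy: by -0.8 kcal/mol. 57 reactions of the class are counted: their median correction is -1.0 kcal/mol, and four of five run from -1.2 kcal/mol to -0.8 kcal/mol. Taking 1.0 kcal/mol off the electronic barrier of each of these reactions gave the one with zero-point energy to within 0.2 kcal/mol in at least four cases in five: the margin to keep. What the median correction gives here, 23.0 kcal/mol, misses the computed 23.2 kcal/mol by 0.2 kcal/mol: inside the margin.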